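`C=CC[N+:3](=[CH2:4])[O-:1].NC(=O)[CH:9]=[CH2:5]`

An allyl group sits on N3 of the nitrone `C=CC[N+:3](=[CH2:4])[O-:1]`; N3 bears a formal positive charge, O1 bears a formal negative charge, and C4 is a methylene carbon. In the alkene `NC(=O)[CH:9]=[CH2:5]`, a carbamoyl group sits on C9, the inner alkene carbon, and C5 is the methylene end. The single product drawn is `C=CC[N:3]1[CH2:4][CH2:5][C@@H:9](C(N)=O)[O:1]1`.

As drawn, from left to right, this step is a 1,3-dipolar cycloaddition of a nitrone to an alkene.

On the product side, C4-C5 forms between the two methylene carbons. O1-C9 forms as well, joining the nitrone oxygen to the alkene carbon that bears the carbamoyl group. This pairing puts the carbamoyl group on the ring carbon bonded to oxygen, and it leaves C5 as an unsubstituted methylene carbon of the ring. C4-N3 drops to a single bond, and C5-C9 drops to a single bond. As drawn, no connection between two atoms is gone on the product side. The new connections close a five-membered ring containing one nitrogen, one oxygen and three carbons. The formal charges on N3 and O1 are absent from the product, which is drawn as neutral at every atom. C9 is a stereocentre in the product, drawn with one defined configuration.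

Throughout this class two molecules become one; the geometries, the harmonic frequencies and the energies all come from one level, B3LYP-D3(BJ)/def2-SVP in the gas phase; the two reaction energies told here are taken between the separate, relaxed molecules of the two sides, as the product side's energy less the reactant side's. In electronic energy the reaction energy is -36.0 kcal/mol, with zero-point energy -31.3 kcal/mol: this step's correction comes to +4.7 kcal/mol. Zero-point energy is what vibrations hold even at absolute zero; where two molecules join, part of their translation and rotation turns into new vibrations, which add to the product side's zero-point energy. Over 22,029 computed steps of every class in which two molecules become one (up to 28 non-hydrogen atoms), the median of the corrections is +4.5 kcal/mol and four in five fall between +3.4 kcal/mol and +5.6 kcal/mol; for a similar step of a class not counted here: add 4.5 kcal/mol to its electronic reaction energy; margin 1.1 kcal/mol. That count is mostly of cycloadditions, though, and a whole class of any kind can lie outside its margin. For the 494 steps counted in this class alone the correction has a median of +4.2 kcal/mol and spans +3.6 kcal/mol to +4.7 kcal/mol in four cases of five; this step's own correction lies at the upper end of that range. For a further step of the class: add 4.2 kcal/mol to its electronic reaction energy to obtain the one with zero-point energy; margin 0.6 kcal/mol (how far that range reaches from its median); a margin here is on the correction alone, not on the reaction energy's own accuracy. On this step, by the count of molecules alone, -36.0 kcal/mol plus 4.5 kcal/mol gives -31.5 kcal/mol, 0.2 kcal/mol from the computed -31.3 kcal/mol: inside the count's margin of 1.1 kcal/mol. By the class's rule the estimate is -36.0 kcal/mol plus 4.2 kcal/mol, or -31.8 kcal/mol: a gap of 0.5 kcal/mol to the computed -31.3 kcal/mol, inside that rule's margin of 0.6 kcal/mol; on this step the rule by the count of molecules is the closer of the two.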